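In `O=[N+]([O-])c1ccc([C:5]#[N+:7][CH2-:2])cc1.c1cc([C:9]#[CH:8])co1>>O=[N+]([O-])c1ccc([C:5]2=[N:7][CH2:2][CH:8]=[C:9]2c2ccoc2)cc1`, a phenyl ring carrying a nitro group para to the reacting carbon sits on C5. A furan ring sits on C9, attached through a ring carbon that is not bonded to the furan oxygen. C2 carries two hydrogens and C8 carries one. The step drawn here, read from left to right, is a 1,3-dipolar cycloaddition of a nitrile ylide to an alkyne.

What does each molecule bring to the step? The nitrile ylide is a chain of three reacting atoms. C5 is triply bonded to N7, which bears a formal positive charge, and N7 is singly bonded to C2, which bears a formal negative charge. Its partner is a terminal alkyne with no formal charges: C9 and C8 are joined by a triple bond, and C8 ends the chain with its hydrogen.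

Which atoms meet? Two bonds form, C5-C9 and C2-C8. Each joins an end of the ylide chain to an end of the alkyne: the carbon bearing the nitrophenyl ring meets the carbon bearing the furan ring, and the methylene end meets the carbon bearing the hydrogen. C9-C8 drops to a double bond.

What is new in the product? It has a five-membered ring of C5, C9, C8, C2 and N7. The carbon-nitrogen link at C5 is now drawn as a double bond, and the formal charges of the ylide are gone. C5 and C9 each bear their ring substituent inside a carbon framework that now closes on itself, with C2 as the methylene carbon between N7 and C8.

On geometries from B3LYP-D3(BJ)/def2-SVP throughout: electronic energies in the gas phase, with barriers from the separated molecules. At B3LYP-D3(BJ)/def2-SVP this step's barrier is 3.2 kcal/mol, at B3LYP-D3(BJ)/def2-TZVP 5.2 kcal/mol: a move by +2.0 kcal/mol. Its class, 31 steps computed alike, has a median of +1.6 kcal/mol for that change, with eight of ten from +1.5 kcal/mol to +2.2 kcal/mol: this step lies inside that span. A next step of this class computed alike: its barrier at B3LYP-D3(BJ)/def2-SVP plus the class's median, give or take 0.6 kcal/mol, is what to expect at B3LYP-D3(BJ)/def2-TZVP: it held in eight of ten or more of these steps. This step's own sum, 4.8 kcal/mol, misses its barrier at B3LYP-D3(BJ)/def2-TZVP by 0.4 kcal/mol: within the allowance; taken as it is, the barrier at B3LYP-D3(BJ)/def2-SVP misses that at B3LYP-D3(BJ)/def2-TZVP by 2.0 kcal/mol; this step is itself among the 31 steps counted.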